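The forecaster saw the drawn structures and the bonds that change, and it saw no number from the calculation. The reaction as drawn is `C/[N+:2]([CH2-:6])=[CH:8]/[C:3](C)=[O:5].CO[C:1]#[CH:7]>>CO[C:1]1=[CH:7][C@H:8]([C:3](C)=[O:5])[N:2](C)[CH2:6]1`. The step drawn here, read from left to right, is a 1,3-dipolar cycloaddition of an azomethine ylide to an alkyne. Partner A is `[CH2-:6]/[N+:2](C)=[CH:8]\[C:3](C)=[O:5]`, which bears N2, C3, O5, C6 and C8, and partner B is `[CH:7]#[C:1]OC`, which bears C1 and C7. In partner A, N2 carries a methyl group and is joined to the methylene end C6 and to C8, and C8 bears the acetyl group with C3 and O5. In partner B, C1 carries the methoxy group and C7 carries a hydrogen atom. Two bonds form, C8-C7 and C6-C1. The product, `COC1=C[C@H](C(C)=O)N(C)C1`, holds a five-membered ring with one nitrogen atom and one carbon-carbon double bond.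

The forecaster reasoned that the acetyl group on C8 would pull electron density from that end, and that nucleophilic reactivity would gather on C6. It reasoned that the methoxy group should make C7 electron-rich and leave C1 the electron-poor site. The forecaster concluded that the strongest interaction should join C6 to C1, and that this bond should be shorter at the transition state than C8-C7. The forecaster judged that this reactive ylide would need little distortion before stabilizing overlap set in, and that the transition state should come early with both forming bonds still long. The forecaster reasoned that the acetyl group would raise the barrier somewhat by stabilizing the dipole, and that an alkyne would react a little less readily than the corresponding alkene.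

The calculation locates a saddle point with a single imaginary frequency of 342i cm-1, and the path has a single stage. Of the stretching of the two forming bonds in the imaginary mode, C6-C1 makes up 81%.

The optimised structure has a C8-C7 distance of 2.66 Å at the transition state. The forecast of 2.45 Å for C8-C7 turned out 0.21 Å too short. The closed ring then holds a C8-C7 distance of 1.52 Å at the product end of the path. Turning to the other new bond, the saddle point has a C6-C1 distance of 2.26 Å at the transition state; the forecast of 2.25 Å for C6-C1 turned out 0.01 Å too short, which counts as a hit. In the ring this bond stands at a C6-C1 distance of 1.51 Å at the product end of the path.

How far have the bonds come at the saddle point? The charges are IAO charges and the bond orders are of Wiberg's kind, in the IAO basis, at B3LYP-D3(BJ)/def2-SVP. The two new bonds carry a C8-C7 bond order of 0.16 at the transition state and a C6-C1 bond order of 0.26. The old framework shows a C7-C1 bond order of 2.49 and a C6-N2 bond order of 1.39. Around the acetyl group the structure has a C8-C3 bond order of 1.17 and a C3-O5 bond order of 1.68. Measured against the whole path, C8-C7 has made 16% of its change in bond order, and C6-C1 has made 26% of its change in bond order. On average the two forming bonds stand at 21% of their change in bond order. The blind forecast that the transition state would be early holds: this is an early transition state.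

The energies come next. Here the level is ωB97X-D/def2-TZVP//B3LYP-D3(BJ)/def2-SVP in the gas phase, energies are told in electronic energy and a barrier is measured from the separated molecules, save where something else is named. Bending the two molecules into their saddle-point shapes has its price: the electronic distortion energy of partner B at B3LYP-D3(BJ)/def2-SVP in the gas phase, 8.7 kcal/mol, is larger than that of partner A, 7.6 kcal/mol. Once bent, the two meet with an electronic interaction energy of -13.5 kcal/mol between the two distorted partners at the transition state at B3LYP-D3(BJ)/def2-SVP in the gas phase. For the whole step the calculation gives a reaction energy of -81.3 kcal/mol at ωB97X-D/def2-TZVP//B3LYP-D3(BJ)/def2-SVP in the gas phase, in electronic energy, between the separate, relaxed molecules of the two sides. The climb to the saddle point comes out in two figures, and one of them is a 2.7 kcal/mol barrier at B3LYP-D3(BJ)/def2-SVP in the gas phase, in electronic energy, above the separated molecules. The other is a 7.6 kcal/mol barrier at ωB97X-D/def2-TZVP//B3LYP-D3(BJ)/def2-SVP in the gas phase, in electronic energy, above the separated molecules; the blind forecast of 12.0 kcal/mol for the barrier in electronic energy above the separated molecules at ωB97X-D/def2-TZVP//B3LYP-D3(BJ)/def2-SVP in the gas phase turned out 4.4 kcal/mol too high.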